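The question is how high the barrier of the step `C/[CH:3]=[CH:6]\[CH:2]=[CH2:4].CN(C)C(=O)[C:9]#[CH:1]>>CN(C)C(=O)[C:9]1=[CH:1][C@H:3](C)[CH:6]=[CH:2][CH2:4]1` stands, how long the two forming bonds are at its transition state, and where on the path that transition state lies.

The forecaster saw the structures, the bonds that change, the level, the medium and the question; it saw no number of the calculation. The step drawn here, read from left to right, is a Diels-Alder reaction with an alkyne as the dienophile. Turning an acyl group about its bond to the alkyne carbon can give more than one saddle point, and only one of them is given here, so its barrier is not shown to be the lowest; a check of eight reactions of amide, aldehyde, trifluoromethyl ketone and diester alkynes (b3lyp-d3bj with def2-svp, up to five starts each) found two to four, the two lowest about the same in height on six, close on two. Partner A is `[CH2:4]=[CH:2]/[CH:6]=[CH:3]\C`, which bears C2, C3, C4 and C6, and partner B is `[CH:1]#[C:9]C(=O)N(C)C`, which bears C1 and C9.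

The drawing can be read at once. C3 carries the methyl group, C4 is the methylene end, C9 carries the dimethylamide group and C1 carries a hydrogen. Two bonds form, C4-C9 and C3-C1, and they close a ring of six atoms. In the same step C2-C6 rises to a double bond, while C4-C2 and C6-C3 each drop to a single bond. C9-C1 is drawn triple on the left and double on the right.

The forecaster reasoned that the carbonyl of the dimethylamide group should activate the triple bond, and it thought the nitrogen lone pair would weaken that activation. The forecaster thought the Z geometry at C3 would turn the methyl group toward the inside of the diene and would charge the diene a price in the barrier. The forecaster inferred its barrier from these two effects. The forecaster mistook C9 for the more electrophilic end of the alkyne, which is in fact C1, the carbon β to the carbonyl, and it reasoned that C4 should be the less encumbered end of the diene. It expected C4-C9 to be the shorter forming bond, and it expected C3-C1 to stay longer because of the methyl group on C3. From all this the forecaster concluded that the transition state would be central.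

Now to the calculation. For the energies, unless the sentence names something else, read every energy as electronic energy at B3LYP-D3(BJ)/def2-SVP in the gas phase and every barrier as measured from the separated molecules. The frontier orbitals of the two partners come first. Partner A has the HOMO of partner A at -6.3 eV and the LUMO of partner A at -0.8 eV. Partner B has the HOMO of partner B at -6.8 eV and the LUMO of partner B at -0.9 eV. The gap from the HOMO of partner B to the LUMO of partner A, 6.1 eV, is larger than the gap from the HOMO of partner A to the LUMO of partner B, 5.4 eV.

The two sides of the drawn step are separated by a reaction energy of -65.4 kcal/mol at B3LYP-D3(BJ)/def2-SVP in the gas phase, in electronic energy, between the separate, relaxed molecules of the two sides. What does the climb to the transition state cost each partner? The electronic distortion energy of partner A at B3LYP-D3(BJ)/def2-SVP in the gas phase, 20.8 kcal/mol, is larger than that of partner B, 10.9 kcal/mol. For the whole climb, the 20.8 kcal/mol of electronic energy to distort partner A, the 10.9 kcal/mol of electronic energy to distort partner B and the electronic interaction energy of -14.0 kcal/mol between them add up to the barrier of 17.7 kcal/mol in electronic energy above the separated molecules at B3LYP-D3(BJ)/def2-SVP in the gas phase. The blind forecast of 23.0 kcal/mol for the barrier in electronic energy above the separated molecules at B3LYP-D3(BJ)/def2-SVP in the gas phase proved 5.3 kcal/mol too high.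

The next question is the geometry of the two forming bonds. The optimised structure has a C4-C9 distance of 2.44 Å at the transition state. The forecast of 2.18 Å for C4-C9 proved 0.26 Å too short. The same saddle point has a C3-C1 distance of 2.16 Å. The forecast of 2.32 Å for C3-C1 proved 0.16 Å too long.

That leaves the position of the transition state on the path. The path has a single stage. For scale, the path ends with a C4-C9 distance of 1.51 Å at the product end of the path and a C3-C1 distance of 1.51 Å. Turning to the electronic structure, bond orders are Wiberg bond orders in the IAO basis and charges are IAO charges. The forming bonds appear as C4-C9 with a bond order of 0.23 at the transition state and C3-C1 with a bond order of 0.35. Along the diene chain the transition state has C2-C6 with a bond order of 1.34, C4-C2 with a bond order of 1.60 and C6-C3 with a bond order of 1.48. The alkyne unit has C9-C1 with a bond order of 2.47. Measured against the two ends of the path, C4-C9 has made 23% of its change in bond order, and C3-C1 has made 35% of its change in bond order. On average the two forming bonds stand at 29% of their change in bond order. The blind forecast that the transition state would be central does not hold: the transition state is early.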